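What has to be known first is what sits on the reacting atoms. The step as drawn is `C1C([C@@H]([C@H](C)/[CH:6]=[N:2]/c2ccc(F)cc2)[C@@]2(C)[C@H](C)C[C@H](C=C2C1)O)=O.[OH:1][C:11](=O)[C@H]1[N:5](/[CH:9]=[CH:3]/C)CCC1>>C1CC([C@H]([C@@]2(C1=C[C@@H](C[C@H]2C)O)C)[C@H](C)[C@@H:6]([C@@H:3](/[CH:9]=[N+:5]1\CCC[C@H]1[C:11](=O)[O-:1])C)[NH:2]c1ccc(cc1)F)=O`. What happens here is an addition of a proline enamine to an imine. The imine carbon C6 carries one hydrogen and is bonded to a carbon bearing a methyl group. That carbon is in turn bonded to a ring carbon next to the ketone. The imine nitrogen N2 carries the para-fluorophenyl ring. On the other partner, C3 carries a methyl group and is double-bonded to C9, and C9 is bonded to N5 of the proline ring. The carboxylic acid on that ring holds H1 on O1.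

Which bonds change? C6-C3 forms, N2-H1 forms and H1-O1 breaks. C9-C3 turns into a single bond, N5-C9 turns into a double bond and C6-N2 turns into a single bond.

What should such a step cost, judged from the structures alone? The forecaster reasoned that the acid handing H1 to N2 should keep the barrier in check. It thought that the branched carbon beside C6 and the methyl group on C3 should add to the intrinsic cost. The forecaster argued that attraction between the two partners should offset part of that cost. For the overall energy, it reasoned that trading two pi bonds for a carbon-carbon sigma bond should pay. It expected the separated charges of the iminium and the carboxylate to cost energy, and it expected contact between the new N-H bond and the carboxylate to recover part of that.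

How high is the saddle point, then? Two conventions need fixing before any number means anything. The scale is gas-phase electronic energy, from the separate molecules, unless said otherwise. The coordinates and energies rest on the neural network potential OrbMol v2. The calculation yields a 7.5 kcal/mol barrier in electronic energy above the isolated molecules. The blind forecast of 6.0 kcal/mol for the barrier in electronic energy above the separate molecules lay 1.5 kcal/mol too low. One initial conformer lies behind the barrier.

Is that the only quantity worth quoting? The next question is the kind of energy. The treatment of low modes after Grimme places each vibration's entropy between that of a harmonic oscillator and that of a free rotor, the softer the vibration, the closer to the rotor, while zero-point energy and enthalpy stay harmonic. Free energy gives a 25.2 kcal/mol barrier in free energy (low modes treated after Grimme, 1 atm and 298 K) above the separate molecules. Free energy in place of electronic energy raises the barrier from the separated molecules by 17.7 kcal/mol.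

What about the zero of the count? Taking the two partners bound to each other as the zero, electronic energy gives a 19.8 kcal/mol barrier in electronic energy above the partners' complex. The electronic barrier is 12.3 kcal/mol higher from the complex of the two partners than from the isolated molecules. With that same zero, free energy gives a 23.1 kcal/mol barrier in free energy above the partners' complex.

Where does the step lead? The step carries a -8.9 kcal/mol reaction energy in electronic energy between the separated, relaxed molecules of the two sides. It shows a 3.4 kcal/mol reaction energy in electronic energy from the first minimum to the last (a count that starts at the reactant complex). The blind forecast of -9.0 kcal/mol for the reaction energy in electronic energy between the separated, relaxed molecules of both sides proved 0.1 kcal/mol too low. The potential was built to copy ωB97M-V/def2-TZVPD. To agree with DFT on similar steps, the energy of the saddle point was lowered by three tenths of a kcal/mol.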